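The drawing before the forecaster was this: `c1(-c2cccc(c2)F)n(/N=C/c2ccccc2[C@@]([NH+:2]2CCCC2)([O-:4])OCC(F)(F)F)c([nH]n1)=S.c1ccc[nH:1][c:5]1=[O:9]>>c1c(-c2n[nH]c(=S)n2/N=C/c2c(cccc2)[C@@](OCC(F)(F)F)([N:2]2CCCC2)[OH:4])cc(cc1)F.c1cc[n:1][c:5]([OH:9])c1`. The forecaster thought that the pyridone should bridge the two charged ends of the substrate. In kind, the step is a proton relay by way of 2-pyridone which converts a zwitterionic tetrahedral adduct into the neutral form. In the substrate, O4 bears the negative charge and N2 the positive one, both attached to the same carbon, and H2 is bonded to N2. In the pyridone, H1 is bonded to N1 and O9 is bonded to C5. Two bonds form, O4-H1 and H2-O9, while N2-H2 and N1-H1 break.

The forecaster reasoned that removing the separated charges should release a great deal of energy. It judged the alkoxide oxygen to be the strongest base present. The forecaster thought that H2 should be quite acidic since the adjacent carbon had two oxygens. Both contacts should be short in the reactants. The forecaster expected a ring large enough for nearly linear transfers. The forecaster concluded that a strongly downhill step between such prearranged partners should be an easy one.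

The forecaster pictured one concerted but uneven transfer. The forecaster reasoned that H1 should move first toward O4 since the driving force should lie there. That transfer should make the pyridone anionic and more basic at O9, and that basicity should then pull H2 off N2. The forecaster expected N1-H1 to be clearly stretched at the saddle point. The forecaster expected H2-O9 to be a tight contact there, though longer than a covalent bond.

The coordinates and energies stem from the neural network potential OrbMol v2. Gas-phase electronic energy is meant, counted from the path's first minimum, unless noted; in that minimum the molecules lie together as a single complex. The step comes with a -0.1 kcal/mol reaction energy between the path's two minima, the products staying together as one complex. At this level and between these minima, the step is less downhill than the forecaster expected. On its height, the calculation gives a barrier of 5.2 kcal/mol. The blind guess of 2.5 kcal/mol for the barrier lies 2.7 kcal/mol under the calculated value. The path began from a single initial conformer.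

Now the bonds themselves. The bond orders are Wiberg values, computed with GFN2-xTB. The two bonds to H1 carry a bond order of 0.34 for N1-H1 at the saddle point and a bond order of 0.53 for O4-H1. The two bonds to H2 carry a bond order of 0.67 for N2-H2 and a bond order of 0.22 for H2-O9. In the pyridone, the link between C5 and its oxygen shows a bond order of 1.37 for O9-C5.

The lengths give a second view of the same atoms. The optimised structures have N1-H1 of length 1.05 Å at the reactant end of the path and N2-H2 at 1.04 Å at the path's start. At the two nitrogens, N1-H1 in the transition state, 1.37 Å, is longer than N2-H2, 1.11 Å. The blind forecast of 1.30 Å for N1-H1 in the transition state is 0.07 Å shorter than the calculated value. The two oxygens complete the account: O4-H1 in the transition state, 1.13 Å, is shorter than H2-O9, 1.45 Å. The blind forecast of 1.40 Å for H2-O9 in the transition state is 0.05 Å shorter than the calculated value. The potential was built to copy ωB97M-V with def2-TZVPD. A shift fitted to DFT on like steps lowered the energy of the saddle point by three tenths of a kcal/mol.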